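In `C/[CH:7]=[CH:4]/[CH:3]=[CH:5]/Cl`, a methyl group stands on C7 and a chlorine atom on C5, and these two carbons are the ends of the unit of four carbons C7, C4, C3 and C5. In `C1COC([CH:8]=[O:9])O1`, C8 is an aldehyde carbon, double-bonded to O9, and it bears a five-membered ring with two oxygen atoms. The step as drawn is `C/[CH:7]=[CH:4]/[CH:3]=[CH:5]/Cl.C1COC([CH:8]=[O:9])O1>>C[C@@H:7]1[CH:4]=[CH:3][C@H:5](Cl)[O:9][C@H:8]1C1OCCO1`. As drawn, from left to right, this step is a hetero-Diels-Alder reaction of a diene with a heterodienophile.

Two bonds form. C7-C8 joins the carbon with the methyl group to the carbon with the ring, and C5-O9 joins the carbon with the chlorine atom to the aldehyde oxygen. C8-O9 drops to a single bond, C7-C4 and C3-C5 drop to single bonds, and C4-C3 rises to a double bond. The product is a six-membered ring of C7, C4, C3, C5, O9 and C8, with its three substituents on C7, C5 and C8.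

How high is the saddle point of this step above the two separated molecules, and what energy lies between the two sides? How far do these numbers differ from level to level? The saddle point, an exo transition state whose reacting atoms form a ring of six atoms, and the minima on both sides were optimised at B3LYP-D3(BJ)/def2-SVP in the gas phase. Each further level is a single point on those structures.

Unless something else is named, barriers are counted from the separated molecules and given in electronic energy, in the gas phase, at B3LYP-D3(BJ)/def2-SVP. The calculation arrives at a barrier of 13.0 kcal/mol at B3LYP-D3(BJ)/def2-SVP in the gas phase, in electronic energy, above the separated molecules. For the step as a whole it yields a reaction energy of -35.1 kcal/mol at B3LYP-D3(BJ)/def2-SVP in the gas phase, in electronic energy, between the separate, relaxed molecules of the two sides.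

The next level keeps the functional of the geometry's level and has another basis set, and its single point on the saddle point yields a barrier of 18.5 kcal/mol at B3LYP-D3(BJ)/def2-TZVP//B3LYP-D3(BJ)/def2-SVP in the gas phase, in electronic energy, above the separated molecules. The single points on the minima lead to a reaction energy of -27.0 kcal/mol at B3LYP-D3(BJ)/def2-TZVP//B3LYP-D3(BJ)/def2-SVP in the gas phase, in electronic energy, between the separate, relaxed molecules of the two sides. With B3LYP-D3(BJ)/def2-SVP as the reference, B3LYP-D3(BJ)/def2-TZVP//B3LYP-D3(BJ)/def2-SVP gives a barrier, counted from the separated molecules, that is 5.5 kcal/mol higher, in electronic energy in the gas phase.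

The last level keeps the basis set of the geometry's level and has another functional, and its single point on the saddle point yields a barrier of 17.0 kcal/mol at ωB97X-D/def2-SVP//B3LYP-D3(BJ)/def2-SVP in the gas phase, in electronic energy, above the separated molecules. For the two sides, the calculation reaches a reaction energy of -40.2 kcal/mol at ωB97X-D/def2-SVP//B3LYP-D3(BJ)/def2-SVP in the gas phase, in electronic energy, between the separate, relaxed molecules of the two sides. With B3LYP-D3(BJ)/def2-SVP as the reference, ωB97X-D/def2-SVP//B3LYP-D3(BJ)/def2-SVP gives a barrier, counted from the separated molecules, that is 4.0 kcal/mol higher, in electronic energy in the gas phase. Outside that comparison, ωB97M-V/def2-TZVP, which benchmarks usually find more accurate, gives this step a barrier of 19.5 kcal/mol and a reaction energy of -35.2 kcal/mol on the same geometries.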